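`[c:3]1([C:6](=[O:9])[NH:4][c:2]2c(c(OC)c(OC)cc2C#N)[O:7]C)[s:1]ccc1S(=[O:8])(Nc1onc(C)c1Cl)=O`

A: The moving part is C6-N4, the link from the carbonyl carbon to the amide nitrogen. On the carbonyl side sits a thiophene bearing a sulfonyl group, and on the nitrogen side a benzene ring bearing methoxy groups and a nitrile: `[c:3]1([C:6](=[O:9])[NH:4][c:2]2c(c(OC)c(OC)cc2C#N)[O:7]C)[s:1]ccc1S(=[O:8])(Nc1onc(C)c1Cl)=O`

B: No bond forms or breaks: this is a rotation around the bond from carbon to nitrogen of an N-aryl amide.

A: Which atom faces O9 at the start, and which at the end?

B: At the start H4 stands on the side of O9, and at the end C2 does.

A: Which method supplied the figures?

B: Energies and coordinates come from OrbMol v2, a neural network potential.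

A: The forecaster saw only the drawing and the motion. It read the start as the unusual arrangement of this amide, with the aryl ring at C2 pushed toward the thiophene and its sulfonyl group, and the end as the ordinary arrangement. It placed the end below the start, for the ordinary form was usually favoured, the clash between ring and sulfonyl group was relieved, and H4 gained a hydrogen bond to O8, while any contact from the sulfonamide hydrogen to O9 cancelled out. For the barrier it pictured the partial double bond between C6 and N4 breaking, with the aryl ring, twisted by its flanking groups, competing only weakly for the nitrogen lone pair. The thiophene on C6 and the strained start each took a little off the climb, and beginning from the higher form took off still more. At the saddle it saw the lone pair no longer feeding the carbonyl, so the bond stretched toward a single bond.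

B: Gas-phase electronic energy is meant, measured from the starting minimum. The calculation yields a barrier of 7.4 kcal/mol. The path was followed from a single initial conformer. There is also a barrier of 14.1 kcal/mol for the way back. The step ends 6.7 kcal/mol below its start.

A: And the verdict on those energies?

B: The guess of 13.5 kcal/mol for the barrier was 6.1 kcal/mol too high. The guess of -4.5 kcal/mol for end minus start ended up 2.2 kcal/mol too high.

A: What happens along the moving bond?

B: C6-N4 is 1.37 Å at the start, 1.43 Å in the transition state and 1.36 Å at the end. On the axis at the saddle point the forecaster named 1.44 Å, which is 0.01 Å too long. C6-C3 moves from 1.50 Å at the start to 1.48 Å at the saddle and to 1.50 Å at the end.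

A: How do the atoms around the nitrogen travel?

B: At the start the torsion O9-C6-N4-H4 is about 10°, at the transition state 78°, at the end about -160°. At the start the torsion angle O9-C6-N4-C2 is about -165°, at the saddle point -58°, at the end about -5°. At the saddle point H4 and C2 straddle the carbonyl plane and lean toward O9. The total of the bond angles around N4 goes from 360° at the start to about 345° in the transition structure and to 356° at the end. Only one of the two ways over the top was calculated.

A: Does the rest of the molecule take part?

B: The group joined through C2-N4 turns as well, and the group joined through C6-C3 turns as well. At the start the tilt about C6-C3, counted from flat, is about 40°, at the saddle point about 15°, at the end about 5°.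

A: Where does H4 travel relative to the oxygens?

B: H4···O8 moves from 3.9 Å through 3.4 Å in the transition structure to 1.8 Å. H4···O7 passes from 3.6 Å through 3.7 Å at the saddle to 2.3 Å.

A: Which level do these figures follow?

B: The potential imitates ωB97M-V/def2-TZVPD.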